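`CC(C)/[CH:7]=[CH:1]/[CH2:4][N:6]=[N+:9]=[N-:3]`

Start with the carbon skeleton of the reactant. An isopropyl group sits on C7, and C7 is joined by a double bond to C1, which bears one hydrogen. Next to C1 stands the methylene carbon C4, and C4 holds the nitrogen chain through N6. That chain runs from N6 through N9 to N3, with a formal positive charge on N9 and a formal negative charge on N3. The reaction as drawn is `CC(C)/[CH:7]=[CH:1]/[CH2:4][N:6]=[N+:9]=[N-:3]>>CC(C)[C@@H:7]([CH:1]=[CH2:4])[N:3]=[N+:9]=[N-:6]`. The step drawn here, read from left to right, is a [3,3]-sigmatropic shift of an allylic azide (Winstein rearrangement).

Laid side by side, the two structures show which bonds must change. N3-C7 forms and N6-C4 breaks. C1-C7 drops to a single bond and C4-C1 rises to a double bond. The atoms C7, C1, C4, N6, N9 and N3 make up one unbroken chain in the reactant, and N3-C7 joins its two ends. On the right of the arrow, C7 holds the isopropyl group and the nitrogen chain through N3, and it is now a stereocentre. C4 has become a terminal methylene carbon, and the formal negative charge stands on N6.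

Followed from the reactant end to the product end, the path runs in one stage. For talk of the bonds along that path, by bond order is meant the Wiberg bond order in the IAO basis. Where on the way does the transition state lie? The transition state comes at 50% of the stretch of the path in which the bonds change. The two forming and breaking bonds have made 50% of their change in bond order at the transition state, on average: by that measure (under 40% early, over 60% late) it is central; where it lies on the way, in per cent of the stretch, is another measure.

Now the energy: what follows is electronic energy at B3LYP-D3(BJ)/def2-SVP in the gas phase wherever nothing else is named, with each barrier counted from the minimum at the reactant end of the path. How high is the saddle point, and where do N3-C7 and N6-C4 stand at it? At 50% of the stretch of the path in which the bonds change the electronic energy at B3LYP-D3(BJ)/def2-SVP in the gas phase is 23.8 kcal/mol above the minimum at the reactant end of the path, with N3-C7 at 2.13 Å (bond order 0.34), N6-C4 at 2.12 Å (0.35). As the barrier of the step, the calculation has a 23.8 kcal/mol barrier in electronic energy above the minimum at the reactant end of the path at B3LYP-D3(BJ)/def2-SVP in the gas phase. Beside it stands a 26.3 kcal/mol barrier in electronic energy above the minimum at the reactant end of the path at ωB97M-V/def2-TZVP//B3LYP-D3(BJ)/def2-SVP in the gas phase.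

The atoms to watch towards the close of the stretch are again N3, C7, N6 and C4. Where do the two bonds stand there? At 97% of the stretch of the path in which the bonds change the electronic energy at B3LYP-D3(BJ)/def2-SVP in the gas phase is 8.3 kcal/mol above the minimum at the reactant end of the path, with N3-C7 at 1.56 Å (bond order 0.85), N6-C4 at 2.67 Å (0.04). At 97% of that stretch the path is not yet at its end: the energy there lies 8.3 kcal/mol above the minimum at the product end of the path. The calculation gives a 0.0 kcal/mol reaction energy in electronic energy between the minima at the two ends of the path at B3LYP-D3(BJ)/def2-SVP in the gas phase.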